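`Cc1cc(C)cc(S(=O)(=O)c2c(C(=O)NCc3ncnc(OC[CH:9]=[CH2:6])[c:5]3)[nH]c3ccc(Cl)cc23)c1`

Student: How does the radical carbon in this molecule reach its allyl group, and what does that cost?

Tutor: Let me sharpen that into one question: how close are C5 and C6 in the transition state, and how high is the barrier there? Begin with the drawing: `Cc1cc(C)cc(S(=O)(=O)c2c(C(=O)NCc3ncnc(OC[CH:9]=[CH2:6])[c:5]3)[nH]c3ccc(Cl)cc23)c1>>Cc1cc(C)cc(S(=O)(=O)c2c(C(=O)NCc3ncnc4[c:5]3[CH2:6][CH:9]CO4)[nH]c3ccc(Cl)cc23)c1`. The drawing shows an attack of an aryl radical on an allyl group that closes a six-membered ring.

Look at the left side. C5 is a ring carbon with an open valence, in a six-membered ring that holds two nitrogens. The ring carbon next to C5 carries an oxygen, and that oxygen carries a methylene group, then C9, then the terminal C6. C6 and C9 are joined by a double bond. The amide side chain stands on the other neighbour of C5. On the right side, C6-C5 is a new bond, C6-C9 falls to a single bond, and the open valence stands on C9.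

Take the new bond: what separates its two carbons at the transition state? The calculation returns C6-C5 measuring 2.32 Å in the transition structure, beside C6-C5 measuring 1.51 Å at the path's end. And what of the double bond between C6 and C9? Here the optimised structures give C6-C9 measuring 1.32 Å at the path's start, C6-C9 measuring 1.35 Å at the saddle point and C6-C9 measuring 1.48 Å at the path's end.

For the energies, the measure is gas-phase free energy (298 K, 1 atm, low modes after Grimme), from the minimum at the start of the path. A neural network potential named OrbMol v2 gave coordinates and energies. How high is the climb? The closure has a 5.1 kcal/mol barrier. And where does the step finish? The step closes with a reaction energy of -38.5 kcal/mol from one end of the path to the other. A single starting conformer lies behind the barrier. The potential aims to copy ωB97M-V in def2-TZVPD.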